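The forecaster could see two structures, the list of bonds that change, and the level and medium of the calculation; it could see no energy, no length and no bond order from that calculation. The reaction as drawn is `[CH:7]#[N+:5][NH-:3].C[C:6]#[C:9]c1ccc(Cl)cc1>>C[c:6]1[cH:7][n:5][nH:3][c:9]1-c1ccc(Cl)cc1`. The step drawn here, read from left to right, is a 1,3-dipolar cycloaddition of a nitrile imine to an alkyne. Partner A is `[CH:7]#[N+:5][NH-:3]`, which bears N3, N5 and C7, and partner B is `C[C:6]#[C:9]c1ccc(Cl)cc1`, which bears C6 and C9.

In partner A, C7 bears one hydrogen and is triply bonded to N5, which carries a formal positive charge. N5 is singly bonded to N3, which bears one hydrogen and a formal negative charge. Partner B is an internal alkyne: a methyl group stands on C6, and a chlorophenyl ring stands on C9. Two bonds form, C7-C6 and N3-C9. In the drawn product they close a five-membered ring of C6, C7, N5, N3 and C9. The methyl group remains on C6, the chlorophenyl ring remains on C9, and C7 and N3 each keep their hydrogen.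

The forecaster pictured the filled pi orbital of the dipole meeting the empty pi orbital of the alkyne. It reasoned that C7 should carry the larger coefficient in partner A and that C6 should carry the larger coefficient in partner B. The forecaster concluded that C7-C6 would be the shorter and more developed bond at the transition state, and that N3-C9 would be the longer one. For the barrier, the forecaster reasoned that partner A should be quite reactive. It also reasoned that an alkyne with two substituents and no withdrawing group would meet the dipole less readily, and that the aryl ring would have to turn partly out of conjugation. The forecaster argued that trading two pi bonds for two sigma bonds in a new aromatic ring should release much energy. It concluded that the transition state should come early.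

The optimised saddle point has C7-C6 measuring 2.30 Å at the transition state. The forecast of 2.20 Å for C7-C6 came out 0.10 Å too short, which counts as a hit. Across the second forming bond, the same structure has N3-C9 measuring 2.47 Å. The forecast of 2.50 Å for N3-C9 came out 0.03 Å too long, which counts as a hit. In the finished ring, the path ends with C7-C6 measuring 1.42 Å at the product end of the path and N3-C9 measuring 1.37 Å.

Lengths are one measure of bonding, and bond orders are another. The bond orders are of Wiberg's kind, in the IAO basis and the charges are IAO charges, at B3LYP-D3(BJ)/def2-SVP. Back at the saddle point, the structure carries a C7-C6 bond order of 0.24 at the transition state and an N3-C9 bond order of 0.17. Among the bonds already present in the partners, it carries an N5-N3 bond order of 1.50, a C7-N5 bond order of 2.13 and a C6-C9 bond order of 2.50. C7-C6 has covered 18% of the way to its product bond order, and N3-C9 has covered 14% of the way to its product bond order. On average the two forming bonds stand at 16% of their change in bond order. The same analysis assigns a synchronicity of 0.87 at the transition state. C7-C6 and N3-C9 are about equally far along at the transition state, and the path has a single stage. The blind forecast that the transition state would be early holds: the transition state is early.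

Energies enter at this point, and unless something else is named, barriers are counted from the complex of the two partners and given in electronic energy, in the gas phase, at ωB97M-V/def2-TZVP//B3LYP-D3(BJ)/def2-SVP. Bending each partner into its saddle-point shape carries a cost. The electronic distortion energy of partner A at B3LYP-D3(BJ)/def2-SVP in the gas phase, 10.5 kcal/mol, is larger than that of partner B, 8.3 kcal/mol. Against this cost stands an electronic interaction energy of -10.7 kcal/mol between the two distorted partners at the transition state at B3LYP-D3(BJ)/def2-SVP in the gas phase. From the separated molecules, the path reaches a barrier of 8.0 kcal/mol in electronic energy above the separated molecules at B3LYP-D3(BJ)/def2-SVP in the gas phase. From the complex of the two partners, the step presents a barrier of 14.3 kcal/mol in electronic energy above the complex of the two partners at B3LYP-D3(BJ)/def2-SVP in the gas phase. The depth of the complex is no sharp number here: in a double-zeta basis close partners borrow each other's basis functions, and that lowers both the complex and the transition state by a few kcal/mol against the separated molecules.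

The next question concerns the surroundings of the reacting pair. The barrier, counted from the separated molecules, rises by 1.4 kcal/mol on the way from the gas phase into a conductor-like polarizable continuum model of toluene, at B3LYP-D3(BJ)/def2-SVP, in electronic energy. The barrier, counted from the separated molecules, rises by 2.5 kcal/mol on the way from the gas phase into a conductor-like polarizable continuum model of acetonitrile, at B3LYP-D3(BJ)/def2-SVP, in electronic energy.

The two ends of the path are separated by a reaction energy of -103.6 kcal/mol in electronic energy between the minima at the two ends of the path at ωB97M-V/def2-TZVP//B3LYP-D3(BJ)/def2-SVP in the gas phase. How high does the saddle point stand? One calculation gives a barrier of 13.8 kcal/mol in electronic energy above the complex of the two partners at PBE0-D3(BJ)/def2-TZVP//B3LYP-D3(BJ)/def2-SVP in the gas phase. Another gives a barrier of 14.6 kcal/mol in electronic energy above the complex of the two partners at M06-2X/6-31G(d)//B3LYP-D3(BJ)/def2-SVP in the gas phase. The reference method arrives at a barrier of 15.2 kcal/mol in electronic energy above the complex of the two partners at ωB97M-V/def2-TZVP//B3LYP-D3(BJ)/def2-SVP in the gas phase. The blind forecast of 17.0 kcal/mol for the barrier in electronic energy above the complex of the two partners at ωB97M-V/def2-TZVP//B3LYP-D3(BJ)/def2-SVP in the gas phase came out 1.8 kcal/mol too high, which counts as a hit.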